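Which bonds change in the step `FC(F)(F)[C:6]#[N+:1][O-:9].COC(=O)[C:3](SC)=[CH2:4]>>COC(=O)[C@@:3]1(SC)[O:9][N:1]=[C:6](C(F)(F)F)[CH2:4]1`, and how high is its barrier?

The bonds change in a ring of five atoms at the saddle point: C6, N1 and O9 of the nitrile oxide `[O-:9][N+:1]#[C:6]C(F)(F)F`, with C3 and C4 of the alkene `[CH2:4]=[C:3](SC)C(=O)OC`. In the nitrile oxide, C6 carries the trifluoromethyl group and is triply bonded to N1, which bears a formal positive charge. N1 is singly bonded to O9, which bears a formal negative charge. The chain C6, N1, O9 thus has two open ends, one at carbon and one at oxygen. In the alkene, C3 and C4 are doubly bonded. C3 carries the methylthio group and the methyl ester group, and C4 is a plain methylene end.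

The two molecules join end to end, C6 to C4 and O9 to C3. Two bonds form in this step, C6-C4 and O9-C3. C6-N1 drops to a double bond, and C4-C3 drops to a single bond. N1-O9 is drawn single on both sides. The product `COC(=O)[C@:3]1(SC)[CH2:4][C:6](C(F)(F)F)=[N:1][O:9]1` is drawn as a neutral ring of five atoms, in the order O9, N1, C6, C4, C3, and the formal charges on N1 and O9 are gone. In that ring, C6 keeps the trifluoromethyl group and C4 is a ring methylene. C3 holds O9, C4, the sulfur of the methylthio group and the carbon of the ester group. These are four different substituents, so C3 is a stereocentre, and the product is drawn with one configuration at it.

Each number in a solvent rests on single points at the gas-phase geometries, in electronic energy at B3LYP-D3(BJ)/def2-SVP, and is set against the gas phase; the barrier is counted from the complex of the two partners; up to 0.5 kcal/mol counts as about the same. The calculation finds a barrier of 10.6 kcal/mol in the gas phase. For acetonitrile, the conductor-like model lowers the barrier by 0.9 kcal/mol; SMD lowers it by 1.2 kcal/mol. For toluene, the conductor-like model lowers the barrier by 0.4 kcal/mol; SMD lowers it by 0.4 kcal/mol: both count as about the same as in the gas phase. In the conductor-like model the barrier comes out about the same in acetonitrile and in toluene: 0.5 kcal/mol apart. The charges are IAO charges. The labelled atoms are C6, N1 and O9 of the nitrile oxide and C3 and C4 of the alkene, and at them C6-C4 and O9-C3 form, C6-N1 drops to a double bond and C4-C3 drops to a single bond. At the transition state the labelled atoms bear 0.13 e less charge, signs aside, than at the reactant end of the path. Of every 100 steps computed alike whose labelled atoms bear over 0.10 e less charge, signs aside, at the transition state, acetonitrile in the conductor-like model lowers the barrier in 31, leaves it about the same in 35 and raises it in 34: this step is one of the 31 with the lower barrier; in SMD acetonitrile lowers this step's barrier.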